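Two bonds to make in `CSc1ccc([N:5]=[N+:1]=[N-:4])cc1.FC(F)(F)[C:3]#[N:9]>>CSc1ccc(-[n:5]2[n:1][n:4][n:9][c:3]2C(F)(F)F)cc1`: N5-C3 and N4-N9, with none to break as drawn. The step drawn here, read from left to right, is a 1,3-dipolar cycloaddition of an organic azide to a cyano group. The azide is an aryl azide: a benzene ring with a methylthio group on one carbon and the three-nitrogen chain on the carbon para to it. Along that chain, N5 is bonded to the ring, N1 in the middle carries the formal positive charge, and N4 at the open end carries the formal negative charge and bears no substituent. The other molecule is trifluoroacetonitrile: C3 carries a trifluoromethyl group and is triple-bonded to N9, which has no substituent either. Each new bond joins an end of the azide chain to an end of the cyano group: the nitrogen with the aryl group goes to the carbon, and the bare azide nitrogen goes to the bare cyano nitrogen. The product is a tetrazole, a five-membered ring of four nitrogens and one carbon, drawn with no formal charges. In it N5 bears the aryl group and C3 bears the trifluoromethyl group, while N4 and N9 carry no substituent. C3-N9, a triple bond in the nitrile, and N1-N4, a double bond in the azide, are now ring bonds. On geometries from B3LYP-D3(BJ)/def2-SVP throughout: electronic energies in the gas phase, with barriers from the separated molecules. This step's barrier is 14.7 kcal/mol at B3LYP-D3(BJ)/def2-SVP and 19.8 kcal/mol at ωB97M-V/def2-TZVP: it moves by +5.1 kcal/mol. The class's own record, 31 steps computed alike: a median move of +5.5 kcal/mol, eight of ten from +4.8 kcal/mol to +8.6 kcal/mol: this step lies inside that span. Take what B3LYP-D3(BJ)/def2-SVP gives for the barrier of a next step computed alike, add the class's median, and the result estimates the ωB97M-V/def2-TZVP barrier within an allowance of 3.1 kcal/mol: of the steps counted, eight of ten or more bear that out. This step's own barriers, 14.7 kcal/mol at B3LYP-D3(BJ)/def2-SVP and 19.8 kcal/mol at ωB97M-V/def2-TZVP, differ by 5.1 kcal/mol; after the median is added the sum, 20.2 kcal/mol, stands 0.4 kcal/mol away, within the allowance. The 31 steps counted include this step.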